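`[CH:2]#[N+:5][S-:8].C/[CH:7]=[N:4]/c1ccccc1`

On the left, the nitrile sulfide carries only a hydrogen on its carbon C2, and the imine carries a methyl group and a hydrogen on its carbon C7 and a phenyl ring on its nitrogen N4: `[CH:2]#[N+:5][S-:8].C/[CH:7]=[N:4]/c1ccccc1>>C[C@H:7]1[S:8][N:5]=[CH:2][N:4]1c1ccccc1`. As drawn, from left to right, this step is a 1,3-dipolar cycloaddition of a nitrile sulfide to an imine. The nitrile sulfide is a chain of three atoms, C2, N5 and S8, with a triple bond between C2 and N5, a formal plus charge on N5 and a formal minus charge on S8. The imine has a double bond between C7 and N4, drawn with the methyl group and the phenyl ring on opposite sides of it. The product, `C[C@H:7]1[S:8][N:5]=[CH:2][N:4]1c1ccccc1`, is one neutral molecule with a five-membered ring of C7, S8, N5, C2 and N4. Two new bonds stand in it: C2-N4 forms between the nitrile sulfide carbon and the imine nitrogen, and S8-C7 forms between the sulfur and the imine carbon. No link between two atoms is gone outright: C2-N5 is drawn as a double bond in the ring, and N4-C7 drops to a single bond. C7 now has four different partners, the methyl group, a hydrogen, N4 and S8, and is drawn as one enantiomer. N4 now bears three single bonds, to C2, C7 and the phenyl ring. Reaction energies are differences between the separate, relaxed molecules of the two sides; all energies are electronic energies in the gas phase; both levels are run on one set of geometries, from B3LYP-D3(BJ)/def2-SVP. At B3LYP-D3(BJ)/def2-SVP this step's reaction energy is -44.6 kcal/mol; at B3LYP-D3(BJ)/def2-TZVP it is -40.8 kcal/mol; the shift is +3.8 kcal/mol. Among the 69 steps counted for this class, the median shift is +5.1 kcal/mol and eight of ten fall between +3.6 kcal/mol and +6.6 kcal/mol; this step is among those counted and lies inside that span. Given a further step of the class, the estimate of the reaction energy at B3LYP-D3(BJ)/def2-TZVP is the value at B3LYP-D3(BJ)/def2-SVP plus 5.1 kcal/mol, with a margin of 1.5 kcal/mol, that span's farthest reach from its median; it is the shift's spread that the margin measures: how near either level comes to the true value is another matter. For this step the rule yields -44.6 kcal/mol plus 5.1 kcal/mol, that is -39.5 kcal/mol; the calculation at B3LYP-D3(BJ)/def2-TZVP has -40.8 kcal/mol, a gap of 1.3 kcal/mol, inside the margin.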